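Every ring stays whole on both sides of this step, and so do the ester, the amine and the trifluoromethyl group. `C(OC(=O)c1[c:7](c2cc(ccc2s1)N)[NH:4][C:3](=[O:6])[c:2]1[cH:1]cc(C(F)(F)F)cc1)C` I see a thiophene ring fused to a benzene ring, and C7 belongs to the thiophene ring, next to the carbon with the ester. N4 carries C7, H4 and C3. C3 carries O6 and C2, and C2 belongs to the ring with the trifluoromethyl group. I take C3-N4 as the moving part.

The motion is a turn around the bond from carbon to nitrogen of an N-aryl amide. I keep my eye on O6, H4 and C7. The neural network potential OrbMol v2 yielded the energies and geometries. A blind forecast came first.

The forecaster read C3-N4 as a secondary amide bond, and turning it broke the overlap between the nitrogen's electrons and the carbonyl. The start looked like the usual preferred form, with C7 beside O6, the fused ring pointing away from the aroyl ring and H4 able to reach the ester carbonyl oxygen. The end put both ring systems on one side, and the forecaster saw the aryl group forced to twist into a crowded, roughly face-to-face stack, with attraction between the electron-rich and electron-poor rings repaying part of the cost. The contact between H4 and the ester seemed likely to survive, and the start carried its own strain where O6 met the peri hydrogen, so the forecaster placed the end only a little above the start. The barrier was judged lower than in a simple alkyl amide, as the nitrogen's electrons were also drawn toward the ester-bearing ring and were released into it at the saddle, while the electron-poor aroyl group pushed slightly the other way. At the saddle the forecaster pictured the nitrogen pyramidalising and C3-N4 stretching toward a single bond.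

Now the calculation. Counting starts at the starting form, in gas-phase electronic energy. The step climbs to a saddle point 12.4 kcal/mol above the start. The path was traced from a single starting conformer. The step ends 2.9 kcal/mol above its start, and that leaves a return barrier of 9.5 kcal/mol.

I turn to the geometry. C7 and H4 trade places: C7 is on the side of O6 in the first minimum, H4 in the second minimum. The torsion angle O6-C3-N4-H4 is about 155° in the first minimum, 57° at the saddle point and about 25° in the second minimum. In the first minimum the torsion O6-C3-N4-C7 is about 5°, at the saddle point -75°, in the second minimum about -175°. At the transition state C7 and H4 straddle the carbonyl plane and lean toward O6. I check the bonds at C3. C3-N4 is 1.38 Å in the first minimum, 1.44 Å at the transition state and 1.38 Å in the second minimum. The forecast of 1.44 Å for the axis at the transition state met the computed value. The sum of the three bond angles at N4 moves from 353° through about 345° in the transition structure to 358°. C3-O6 stands at 1.20 Å in the transition state, against 1.21 Å in the first minimum and 1.21 Å in the second minimum, and C3-C2 runs from 1.50 Å through 1.49 Å at the saddle to 1.50 Å. I look outward from the axis. The group joined through C7-N4 turns as well. The group joined through C3-C2 turns as well. The tilt about C3-C2, counted from flat, goes from about 20° in the first minimum to about 0° in the transition structure and to about 40° in the second minimum.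

I note where these figures come from. The potential approximates ωB97M-V/def2-TZVPD. Now I score the energies. The forecast of 16.5 kcal/mol for the barrier ended up 4.1 kcal/mol too high. On the end minus the start the forecaster gave 4.0 kcal/mol, which is 1.1 kcal/mol too high. Just one of the two paths over the top was calculated.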